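`C/[C:1]([CH3:2])=[CH:7]/[CH:8]=[N:6]/c1ccco1`

Two methyl groups sit on C1 at one end of the chain, and one of them is the carbon C2. A furan ring, attached through the ring carbon next to its oxygen, sits on N6 at the other end. Between them stand C7 and C8, each with one hydrogen: C1 is double-bonded to C7, C7 is singly bonded to C8, and C8 is double-bonded to N6. The step is drawn as `C/[C:1]([CH3:2])=[CH:7]/[CH:8]=[N:6]/c1ccco1>>C[C:1](=[CH2:2])/[CH:7]=[CH:8]\[NH:6]c1ccco1`. In it, H2 leaves C2 and ends on N6: H2-C2 breaks and H2-N6 forms. C2-C1 rises to a double bond, C7-C8 rises to a double bond, C1-C7 drops to a single bond and C8-N6 drops to a single bond. The step drawn here, read from left to right, is a [1,5] sigmatropic shift of hydrogen from a methyl group, cis to the imine carbon and facing the lone pair of nitrogen, to the nitrogen of a 1-azadiene, giving a dienamine.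

The saddle point and the minima on both sides were optimised at B3LYP-D3(BJ)/def2-SVP, and every other level here is a single point on those geometries. How high does the saddle point stand above the reactant, and how far does that number differ from level to level? How much energy separates the product from the reactant at each of them? Energies are given in electronic energy at B3LYP-D3(BJ)/def2-SVP in the gas phase and a barrier is counted from the reactant at its lowest located minimum, unless something else is named.

The first single point changes the basis set alone: in electronic energy in the gas phase, the change from B3LYP-D3(BJ)/def2-SVP to B3LYP-D3(BJ)/def2-TZVP//B3LYP-D3(BJ)/def2-SVP raises the barrier, counted from the reactant at its lowest located minimum, by 2.4 kcal/mol. Next comes a second functional, in two basis sets. With the first of these, in electronic energy in the gas phase, the change from B3LYP-D3(BJ)/def2-SVP to M06-2X/6-311+G(d,p)//B3LYP-D3(BJ)/def2-SVP raises the barrier, counted from the reactant at its lowest located minimum, by 2.6 kcal/mol. With the second, in electronic energy in the gas phase, the change from B3LYP-D3(BJ)/def2-SVP to M06-2X/def2-TZVP//B3LYP-D3(BJ)/def2-SVP raises the barrier, counted from the reactant at its lowest located minimum, by 3.0 kcal/mol. A third functional completes the series, again in two basis sets. With the basis set of the geometry's own level, in electronic energy in the gas phase, the change from B3LYP-D3(BJ)/def2-SVP to PBE0-D3(BJ)/def2-SVP//B3LYP-D3(BJ)/def2-SVP lowers the barrier, counted from the reactant at its lowest located minimum, by 2.0 kcal/mol. With the basis set of the first single point, in electronic energy in the gas phase, the change from B3LYP-D3(BJ)/def2-SVP to PBE0-D3(BJ)/def2-TZVP//B3LYP-D3(BJ)/def2-SVP moves the barrier, counted from the reactant at its lowest located minimum, by 0.1 kcal/mol: the two values count as about the same.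

Each of these shifts is counted from the geometry's own level. The barriers themselves come next, in the same order of levels. In the calculation, on the geometries optimised at B3LYP-D3(BJ)/def2-SVP, the saddle point's and those of the minima on both sides, the barrier in electronic energy above the reactant at its lowest located minimum in the gas phase comes to 29.7 kcal/mol at B3LYP-D3(BJ)/def2-SVP, 32.1 kcal/mol at B3LYP-D3(BJ)/def2-TZVP, 32.3 kcal/mol at M06-2X/6-311+G(d,p), 32.7 kcal/mol at M06-2X/def2-TZVP, 27.7 kcal/mol at PBE0-D3(BJ)/def2-SVP and 29.8 kcal/mol at PBE0-D3(BJ)/def2-TZVP.

Now the product. It carries the former H2 on N6, a double bond C2-C1 at the end of the chain and a double bond C7-C8 next to the nitrogen. The furan ring stays on N6. The series opens with a reaction energy that comes to 8.7 kcal/mol in electronic energy between the reactant and the product, each at its lowest located minimum at B3LYP-D3(BJ)/def2-SVP in the gas phase. Next comes a reaction energy that comes to 9.6 kcal/mol in electronic energy between the reactant and the product, each at its lowest located minimum at B3LYP-D3(BJ)/def2-TZVP//B3LYP-D3(BJ)/def2-SVP in the gas phase. The two single points with the second functional give a reaction energy that comes to 7.8 kcal/mol in electronic energy between the reactant and the product, each at its lowest located minimum at M06-2X/6-311+G(d,p)//B3LYP-D3(BJ)/def2-SVP in the gas phase and a reaction energy that comes to 7.5 kcal/mol in electronic energy between the reactant and the product, each at its lowest located minimum at M06-2X/def2-TZVP//B3LYP-D3(BJ)/def2-SVP in the gas phase. Those with the third give a reaction energy that comes to 8.0 kcal/mol in electronic energy between the reactant and the product, each at its lowest located minimum at PBE0-D3(BJ)/def2-SVP//B3LYP-D3(BJ)/def2-SVP in the gas phase and a reaction energy that comes to 9.1 kcal/mol in electronic energy between the reactant and the product, each at its lowest located minimum at PBE0-D3(BJ)/def2-TZVP//B3LYP-D3(BJ)/def2-SVP in the gas phase.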